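`C=CC[N+:5](=[CH2:6])[O-:2].CC[C:1]#[C:8]C(C)=O`

The ring in which the bonds change has five atoms, O2, N5, C6, C1 and C8, and it draws on both molecules of `C=CC[N+:5](=[CH2:6])[O-:2].CC[C:1]#[C:8]C(C)=O>>C=CC[N:5]1[CH2:6][C:1](CC)=[C:8](C(C)=O)[O:2]1`. One reactant holds three of these atoms: N5 carries a formal positive charge, an allyl group, a double bond to the methylene carbon C6 and a single bond to O2, which carries a formal negative charge. The other reactant is a ketone that holds C1 and C8 as the two ends of a carbon-carbon triple bond; C1 bears an ethyl group, and C8 bears an acetyl group, which places a carbonyl carbon directly next to it. In the reaction, the new bond C6-C1 joins the methylene carbon to the ethyl-bearing end of the triple bond, and the new bond O2-C8 joins the oxygen to the acetyl-bearing end. C6-N5 drops to a single bond, and C1-C8 drops to a double bond. The product is a neutral molecule with one new five-membered ring, in which N5 has three single bonds and O2 has two.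

This reaction's class has a card (the numbers of one class's reactions, counted together), which rests on 57 reactions of our own computing; each is, as drawn, a 1,3-dipolar cycloaddition of a nitrone to an alkyne; they all pair a nitrone with a disubstituted alkyne. The level is ωB97M-V/def2-TZVP//B3LYP-D3(BJ)/def2-SVP in the gas phase, the energies are electronic, and a barrier counts from the separated molecules. With 12.0 kcal/mol as their median, eight of ten of the card's barriers fall between 6.5 kcal/mol and 14.5 kcal/mol. Tried on its own members, each left out in turn, the median of the others misses the calculated barrier by 2.3 kcal/mol on the mean; 61% of these estimates lie within two kcal/mol. Made without this reaction, the estimate is 12.0 kcal/mol. This reaction's calculated barrier is 9.5 kcal/mol. Held against the range that eight in ten of the card's barriers fill, this barrier lies inside it. The estimate stands 2.5 kcal/mol too high, which is about as large as the 2.3 kcal/mol that the card errs by on the mean. At the saddle point, eight of ten of the card's reactions show C6-C1 at 2.07 Å to 2.28 Å; estimate 2.20 Å, calculation 2.05 Å; eight of ten of the card's reactions show O2-C8 at 2.02 Å to 2.32 Å; estimate 2.12 Å, calculation 2.30 Å.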